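The nitrile oxide `c1csc([C:9]#[N+:4][O-:8])c1` carries a thiophene ring on C9, attached through the ring carbon next to sulfur. C9 is drawn with a triple bond to N4, and N4 with a single bond to O8; the formal positive charge stands on N4 and the formal negative charge on O8. The alkene `C/[CH:6]=[CH:3]/[N+](=O)[O-]` has a carbon-carbon double bond between C6 and C3. A methyl group sits on C6 and a nitro group on C3, and each of these two carbons also bears one hydrogen. The product as drawn is `C[C@@H:6]1[C:9](c2cccs2)=[N:4][O:8][C@H:3]1[N+](=O)[O-]`.

The step drawn here, read from left to right, is a 1,3-dipolar cycloaddition of a nitrile oxide to an alkene.

Two bonds form: C9 joins C6, and O8 joins C3. C6-C3 drops to a single bond. C9-N4, drawn triple on the left, is drawn double on the right, and the formal charges on N4 and O8 are gone. The product holds a five-membered ring, with one oxygen and one nitrogen side by side in it. In that ring the thiophene ring stands on C9, the methyl group on the neighbouring C6, and the nitro group on C3, which is bonded to O8. The drawing leaves three things open: the place of the transition state on the path, its height, and the sequence of the two new bonds.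

What comes now is taken from the calculation. Unless the sentence names something else, read every energy as electronic energy at B3LYP-D3(BJ)/def2-SVP in the gas phase and every barrier as measured from the complex of the two partners. In the same way, bond orders are Wiberg bond orders in the IAO basis. The atoms to watch on the path are C9 and C6 on one side and O8 and C3 on the other. In the calculation, once 4% of the stretch of the path in which the bonds change lies behind, the electronic energy at B3LYP-D3(BJ)/def2-SVP in the gas phase has come to 10.6 kcal/mol above the complex of the two partners; C9-C6 measures 2.49 Å (bond order 0.07), O8-C3 measures 2.53 Å (0.05).

Where on the path does the transition state lie? The transition state lies at 36% of the stretch of the path in which the bonds change. Early or late is judged here by the bond orders: on average the two forming bonds have come 30% of their way at the transition state (early under 40%, late over 60%), which makes it early; the place on the way, in per cent of the stretch, is a second measure.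

How high does that transition state stand? The calculation gives a 17.3 kcal/mol barrier at B3LYP-D3(BJ)/def2-SVP in the gas phase, in electronic energy, above the complex of the two partners. Beside it stands an 18.6 kcal/mol barrier at ωB97M-V/def2-TZVP//B3LYP-D3(BJ)/def2-SVP in the gas phase, in electronic energy, above the complex of the two partners.

Do C9-C6 and O8-C3 change together or one after the other? Along the path C9-C6 changes before O8-C3. Put in figures, C9-C6 reaches half of its change at 44% of the stretch of the path in which the bonds change, and O8-C3 reaches half of its change at 60% of that stretch. The path runs in one stage.

The same two bonds, C9-C6 and O8-C3, are the ones to read once again. On the computed path, once 96% of the stretch of the path in which the bonds change lies behind, the electronic energy at B3LYP-D3(BJ)/def2-SVP in the gas phase has come to 20.0 kcal/mol below the complex of the two partners; C9-C6 measures 1.55 Å (bond order 0.94), O8-C3 measures 1.58 Å (0.87).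

At 96% of that stretch the path is not yet at its end: the energy there lies 12.2 kcal/mol above the minimum at the product end of the path. The step shows a reaction energy of -32.2 kcal/mol at B3LYP-D3(BJ)/def2-SVP in the gas phase, in electronic energy, between the minima at the two ends of the path. On the same geometries the more reliable ωB97M-V/def2-TZVP gives this step a reaction energy of -43.1 kcal/mol.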